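Bonds to make and break, read off `Cl/[CH:2]=[CH:5]\[CH:6]=[CH2:1].CNC(=O)[CH:8]=[CH2:3]>>CNC(=O)[C@@H:8]1[CH2:1][CH:6]=[CH:5][C@H:2](Cl)[CH2:3]1`: C1-C8 and C2-C3 form, tying the two ends of the diene to the two carbons of the alkene, and nothing gets cut outright. Now the partners. The diene is a chlorobutadiene whose chain runs C1, C6, C5, C2. C1 is a bare methylene end, and C2 is a terminal carbon with one hydrogen and the chlorine. Note the drawn geometry at C5-C2: the chlorine and C6 stand on the same side of that double bond. The alkene is an acrylamide with a methyl group on its nitrogen. C3 is its methylene end, and C8 holds one hydrogen and the methylcarbamoyl group, attached through the carbonyl carbon. Reading across the arrow, C1-C6, C5-C2 and C8-C3 each drop to a single bond, and C6-C5 rises to a double bond. New in the product is a ring of six atoms, where C2 bears the chlorine and C8 bears the methylcarbamoyl group, with the methylene C3 between them; C2 and C8 are drawn as stereocentres.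

This reaction's class has a card (the numbers of one class's reactions, counted together), which rests on 50 reactions of our own computing; each is, as drawn, a Diels-Alder reaction; without exception they pair itaconic anhydride or a monosubstituted alkene with a 1-substituted or 2-substituted open-chain diene, or a 1,1-disubstituted alkene with a 2-substituted one; where a reaction has more than one path, the card counts the one that puts the dienophile's carbonyl group on its double bond exo (away from the diene's inner carbons) and places the carbon that bears it 1,3 to the diene's substituted carbon on the new ring. Electronic energies throughout, at ωB97M-V/def2-TZVP//B3LYP-D3(BJ)/def2-SVP in the gas phase; barriers are measured from the separated molecules. 16.7 kcal/mol is the card's median barrier, and 15.3 kcal/mol to 22.0 kcal/mol holds eight of ten of its barriers. As an estimate for a member left out, the median of the others has a mean absolute error of 2.0 kcal/mol; for 72% of the members it lies within two kcal/mol. The other members' median gives this reaction 16.7 kcal/mol. The calculation on this reaction itself puts the barrier at 25.5 kcal/mol. This reaction's barrier falls over the upper end of the span of eight of ten of the card's barriers. Estimate and calculation lie 8.8 kcal/mol apart, the estimate too low; on the mean the card errs by 2.0 kcal/mol, so this miss is the larger. Of the two forming bonds the card counts, in each reaction, the shorter and the longer; at the saddle point, for the shorter forming bond (C2-C3 here) eight of ten of the card's reactions have 2.05 Å to 2.13 Å, the card estimates 2.10 Å, and the calculation gives 2.17 Å; for the longer forming bond (C1-C8 here) eight of ten of the card's reactions have 2.39 Å to 2.50 Å, the card estimates 2.46 Å, and the calculation gives 2.37 Å.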